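Bromo member: `O=[C:7]=[CH:6]Br.COc1ccccc1[CH:2]=[O:9]>>COc1ccccc1[C@@H:2]1[C@@H:6](Br)[C:7](=O)[O:9]1`

Fluoro member: `O=[C:7]=[CH:6]F.COc1ccccc1[CH:2]=[O:9]>>COc1ccccc1[C@H:2]1[C@H:6](F)[C:7](=O)[O:9]1`

Each of the two reactions drawn here, read from left to right, is a [2+2] cycloaddition of a ketene with a carbonyl compound to a beta-lactone.

Same in both: the carbonyl partner is ortho-methoxybenzaldehyde, with C2 as the aldehyde carbon and O9 as the aldehyde oxygen. The methoxy group stays untouched on the aromatic ring, next to the ring carbon that carries C2. The other partner is a halogenated ketene. Its central carbon, C7, is doubly bonded to C6 and to its own oxygen, and that oxygen stays on C7 as a carbonyl oxygen all the way through. Two bonds form, the same pair for both members: C6-C2 and C7-O9. C6-C7 drops to a single bond, and C2-O9 drops to a single bond too. The one change is the halogen on C6: bromine in the bromo member, fluorine in the fluoro member. That group sits directly on C6, a reacting atom, and C6 also keeps one hydrogen. Each product has a four-membered lactone ring. Going round it: C2, C6, C7, O9, back to C2. C2 carries the methoxyphenyl group and a hydrogen, and C6 carries the halogen.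

A gap is called only where it is larger than 1.0 kcal/mol; all barriers here are electronic energies in the gas phase; for either member a barrier is the height above the separated molecules; the geometries come from B3LYP-D3(BJ)/def2-SVP for both levels.

The bromo member's barrier stands at 8.0 kcal/mol and the fluoro member's at 2.9 kcal/mol at B3LYP-D3(BJ)/def2-SVP; between the two lies a gap of 5.1 kcal/mol, the fluoro member being the lower.

For the bromo member the barrier at ωB97M-V/def2-TZVP is 14.7 kcal/mol, for the fluoro member it is 8.1 kcal/mol: the fluoro member has the lower one, by 6.6 kcal/mol.

Going from B3LYP-D3(BJ)/def2-SVP to ωB97M-V/def2-TZVP, the barrier of the bromo member moves by +6.7 kcal/mol, that of the fluoro member by +5.2 kcal/mol; the gap between the two, counted as the fluoro member's barrier less the bromo member's, changes from -5.1 kcal/mol to -6.6 kcal/mol, by 1.5 kcal/mol.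

With 461 pairs of 357 reactions of this class counted, a single barrier moves by a median of 4.7 kcal/mol, the gap of a pair by a median of 0.7 kcal/mol, signs left aside; eight of ten gaps keep within 1.5 kcal/mol; where the gap is called at B3LYP-D3(BJ)/def2-SVP, in 338 pairs, the order holds at ωB97M-V/def2-TZVP in 306, turns in 4 and is too close to call in 28; this pair is one of those counted.

Turning to a further pair of the class, the gap at B3LYP-D3(BJ)/def2-SVP carries over to ωB97M-V/def2-TZVP as it is, within 1.5 kcal/mol in eight cases of ten; the barriers themselves move at least twice as far: 4.7 kcal/mol in the median against 0.7 kcal/mol; none of these numbers says how accurate either level is.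

Worked on this pair: a move of 1.5 kcal/mol, within the 1.5 kcal/mol that eight of ten keep; the pair's order holds: the fluoro member has the lower barrier at B3LYP-D3(BJ)/def2-SVP and at ωB97M-V/def2-TZVP.

How often such an estimate holds was counted on some computed cases of the class; for further cases it may hold less often.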